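Let us start with what the drawing shows. In `C1CCC(/[CH:9]=[CH:8]\[O:5][CH2:4][CH:7]=[CH2:3])C1` an oxygen, O5, links a vinyl unit, C9 and C8, to an allyl unit, C4, C7 and C3. A cyclopentyl ring sits on C9, and C3 is an open methylene end. On the way to `C1CCC([C@H:9]([CH2:3][CH:7]=[CH2:4])[CH:8]=[O:5])C1`, C9-C3 forms and O5-C4 breaks. C8-O5 rises to a double bond and so does C4-C7, while C9-C8 drops to a single bond and C7-C3 drops to a single bond. C9 ends up bearing the cyclopentyl ring, the new allyl group and the aldehyde carbon. At the transition state the reacting atoms form a ring of six atoms, and the shape we are looking at is the boat.

What would one expect from the structures alone? The forecaster reasoned that a boat stacks the two pi fragments eclipsed and pushes C8 and C7 toward each other, so it expected this path to lie above a chair alternative. It also thought that the cyclopentyl group on C9 would be pressed into an awkward position and should add to the cost. For the reaction energy, the forecaster argued that the new carbonyl bond would outweigh the enol ether pi bond given up, so energy should be released.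

Now we need a convention: energies are given in electronic energy at ωB97M-V/def2-TZVP//B3LYP-D3(BJ)/def2-SVP in the gas phase, unless something else is named, and a barrier is counted from the reactant at its lowest located minimum. For the boat saddle point the calculation finds a 36.7 kcal/mol barrier in electronic energy above the reactant at its lowest located minimum at ωB97M-V/def2-TZVP//B3LYP-D3(BJ)/def2-SVP in the gas phase. On the height of the climb, the blind forecast of 33.0 kcal/mol for the barrier in electronic energy above the reactant at its lowest located minimum at ωB97M-V/def2-TZVP//B3LYP-D3(BJ)/def2-SVP in the gas phase lies 3.7 kcal/mol under the calculated value. Across the whole step we have a reaction energy in electronic energy between the separate, relaxed molecules of the two sides at ωB97M-V/def2-TZVP//B3LYP-D3(BJ)/def2-SVP in the gas phase that comes to -18.7 kcal/mol. The blind forecast of -19.0 kcal/mol for the reaction energy in electronic energy between the separate, relaxed molecules of the two sides at ωB97M-V/def2-TZVP//B3LYP-D3(BJ)/def2-SVP in the gas phase lies 0.3 kcal/mol under the calculated value and counts as a hit.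

The same saddle point carries other numbers as we change the kind of energy. With vibrations included at their ground level, going from electronic energy to electronic energy with zero-point energy at B3LYP-D3(BJ)/def2-SVP in the gas phase lowers the barrier, counted from the reactant at its lowest located minimum, by 1.4 kcal/mol. One rung on, going from electronic energy to enthalpy at B3LYP-D3(BJ)/def2-SVP in the gas phase lowers the barrier, counted from the reactant at its lowest located minimum, by 1.8 kcal/mol. The free energy of activation is the difference in free energy between the saddle point and the reactant, with thermal and entropic terms included on both sides. Here we obtain a 36.9 kcal/mol barrier in free energy (harmonic, 1 atm) above the reactant at its lowest located minimum at ωB97M-V/def2-TZVP//B3LYP-D3(BJ)/def2-SVP in the gas phase. Treating the low modes differently yields a 36.1 kcal/mol barrier in free energy (low modes after Grimme, 1 atm) above the reactant at its lowest located minimum at ωB97M-V/def2-TZVP//B3LYP-D3(BJ)/def2-SVP in the gas phase. With the other standard state, going from electronic energy to free energy (harmonic, 1 M) at B3LYP-D3(BJ)/def2-SVP in the gas phase moves the barrier, counted from the reactant at its lowest located minimum, by 0.2 kcal/mol, which counts as about the same.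

That leaves the starting point of the count. Following the path back from the saddle point, we arrive at a 36.8 kcal/mol barrier in electronic energy above the minimum at the reactant end of the path at ωB97M-V/def2-TZVP//B3LYP-D3(BJ)/def2-SVP in the gas phase.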